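We start at the board with the reactant side as drawn: a carbon bearing two amino groups sits between an amidine carbon and a formally anionic carbon, which is doubly bonded to a positively charged nitrogen carrying two hydrogens. The whole step is `[H]/N=[C:7](/N)[C:3](N)(N)[C-:6]=[NH2+:5]>>[H]/N=[C:7](/N)[C:6]([NH2:5])=[C:3](N)N`. The amidine group changes its carbon neighbour: C6-C7 forms and C3-C7 breaks.

In the order reactant end of the path, transition state, product end, the bonds that change have these Wiberg orders (IAO basis, at B3LYP-D3(BJ)/def2-SVP): C6-C7 0.02, 0.39, 1.09; C3-C7 0.90, 0.43, 0.01; C6-N5 1.70, 1.32, 1.03; C6-C3 0.98, 1.24, 1.48.

C3-C7 is the link from the diamino carbon to the amidine carbon, and C6-C7 is the new link from the amidine carbon to the formerly anionic carbon. In the calculation, of the bonds that form or break, C3-C7, which breaks, has come furthest at the transition state, 53% of its change in bond order, and C6-C7, which forms, least, 34%. C3, C6 and C7 form a three-membered ring at the transition state, with the C6-N5 bond lying outside it. A synchronicity of 1 would mean that the bonds that form or break (C6-C7 and C3-C7) have all gone through the same share of their change in bond order at the transition state; it is 0.79, and the bonds that only change their order are not counted in it.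

In e, and once more in the order reactant end of the path, transition state, product end, the labelled atoms bear these IAO charges, at B3LYP-D3(BJ)/def2-SVP: N5 -0.32, -0.44, -0.53; C6 -0.18, -0.22, -0.12; C7 0.25, 0.26, 0.24; C3 0.16, 0.21, 0.25.

N5 is the nitrogen drawn with the positive formal charge in the reactant and as a plain amino group in the product; it is bonded to C6. By the computed charges, the largest shift toward negative charge among the labelled atoms on the way to the transition state is N5's: 0.12 e. On the drawing, N5 sits next to C6-C7, one atom away from the C6 end, and it is separated from C3-C7 by C6. About half of the shift in charge on the labelled atoms is done by the transition state.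

For the migration of the amidine carbon C7 from C3 to C6, we end up with a barrier in electronic energy above the minimum at the reactant end of the path at ωB97M-V/def2-TZVP//B3LYP-D3(BJ)/def2-SVP in the gas phase that comes to 30.9 kcal/mol.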